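`C[N-:2][N+:4]#[C:5]C(F)(F)F.C[C:8]#[C:6]C=O`

The ring where the bonds change has five atoms at the saddle point, N2, N4, C5, C8 and C6, in the step `C[N-:2][N+:4]#[C:5]C(F)(F)F.C[C:8]#[C:6]C=O>>C[n:2]1[n:4][c:5](C(F)(F)F)[c:8](C)[c:6]1C=O`. Note to self: read each partner off the drawing. In `C[N-:2][N+:4]#[C:5]C(F)(F)F`, N2 holds a methyl group and a formal minus charge, N4 holds the formal plus charge, and C5 is joined to N4 by a triple bond and holds the trifluoromethyl group. This partner is a chain of three atoms, N2, N4 and C5, and its two ends are the places for new bonds. In `C[C:8]#[C:6]C=O`, C8 and C6 are the two alkyne carbons: C8 holds a methyl group and C6 holds the aldehyde group. That partner brings two atoms. Three atoms and two atoms give the count of five.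

Which end meets which? The product `C[c:8]1[c:5](C(F)(F)F)[n:4][n:2](C)[c:6]1C=O` answers that. Two bonds form in the same step, C5-C8 and N2-C6, and nothing leaves: every atom of both partners is in the product. Reading around the product ring gives N2, N4, C5, C8, C6 and back to N2, five ring atoms as drawn, a pyrazole. The substituents stay on their atoms: methyl on N2, trifluoromethyl on C5, methyl on C8, aldehyde on C6. So C6, with its aldehyde group, is bonded to N2, with its methyl group, and the trifluoromethyl and methyl groups on C5 and C8 are neighbours. Drawn with alternating ring bonds, the product has C5-N4 and C8-C6 as double bonds, where the partners have triple bonds. The formal charges of the chain are gone in the product as drawn.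

How high is the barrier on the way to this product?

Each number in a solvent rests on single points at the gas-phase geometries, in electronic energy at B3LYP-D3(BJ)/def2-SVP, and is set against the gas phase; the barrier is counted from the complex of the two partners; up to 0.5 kcal/mol counts as about the same. The calculation finds a barrier of 6.6 kcal/mol in the gas phase. In acetonitrile the conductor-like model raises the barrier by 0.1 kcal/mol and SMD raises it by 0.6 kcal/mol: the first counts as about the same as in the gas phase. In toluene the conductor-like model raises the barrier by 0.1 kcal/mol and SMD raises it by 0.5 kcal/mol: both count as about the same as in the gas phase. In the conductor-like model the barrier comes out about the same in acetonitrile and in toluene: 0.0 kcal/mol apart. Charges are IAO charges. The labelled atoms are the two nitrogens N2 and N4, the carbon C5 that holds the trifluoromethyl group, and the alkyne carbons C8 and C6; at them C5-C8 and N2-C6 form, and N4-N2, C5-N4 and C8-C6 change order. The labelled atoms bear 0.24 e less charge, whatever its sign, at the transition state than at the reactant end of the path. In every 100 steps computed alike whose labelled atoms bear over 0.10 e less charge, signs aside, at the transition state, acetonitrile in the conductor-like model lowers the barrier in 31, raises it in 33 and leaves it about the same in 36: this step belongs to the 36 with about the same barrier; in SMD acetonitrile raises this step's barrier.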